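A: Read the bonds off `O=[C:9]1[CH2:3][CH:6]=[C:7](c2ccncc2)[CH2:2][O:4]1>>O=[C:9]=[O:4].c1cc([C:7]([CH:6]=[CH2:3])=[CH2:2])ccn1`: C3-C9 breaks and C2-O4 breaks. C3-C6 rises to a double bond, C7-C2 rises to a double bond, O4-C9 rises to a double bond, and C6-C7 drops to a single bond.

B: So the six-membered ring of the reactant comes apart into two molecules?

A: Yes. As drawn, from left to right, this step is a retro-hetero-Diels-Alder loss of carbon dioxide from a 3,6-dihydro-2-pyranone to a diene.

B: Walk me through the atoms. What becomes of each piece of the ring?

A: C9 leaves with O4 and its carbonyl oxygen, as carbon dioxide. The remaining four carbons stay joined as a chain running C2, C7, C6, C3. The pyridine ring stands on C7 and has no bond on our list. The double bond of the reactant lies between C6 and C7, and the diene has its two double bonds at either end of that link.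

B: Where do the structures come from?

A: The saddle point and the minima on both sides were optimised at B3LYP-D3(BJ)/def2-SVP, in gas phase. The other two levels, M06-2X/6-31G(d) and ωB97X-D/def2-SVP, are single points on those structures.

B: Then I have two questions. What does each of the other levels do to the barrier, and how high is the barrier at each one?

A: To fix the terms: energies are given in electronic energy at B3LYP-D3(BJ)/def2-SVP in the gas phase, unless something else is named, and a barrier is counted from the reactant at its lowest located minimum. For the first of the two, in electronic energy in the gas phase, the change from B3LYP-D3(BJ)/def2-SVP to M06-2X/6-31G(d)//B3LYP-D3(BJ)/def2-SVP raises the barrier, counted from the reactant at its lowest located minimum, by 8.0 kcal/mol.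

B: And the other one?

A: Here, in electronic energy in the gas phase, the change from B3LYP-D3(BJ)/def2-SVP to ωB97X-D/def2-SVP//B3LYP-D3(BJ)/def2-SVP raises the barrier, counted from the reactant at its lowest located minimum, by 7.4 kcal/mol.

B: Those are differences. What are the barriers themselves?

A: Over the three levels, keeping the structures of the saddle point and of the minima on both sides as B3LYP-D3(BJ)/def2-SVP gave them, the barrier in electronic energy above the reactant at its lowest located minimum in the gas phase is 41.2 kcal/mol at B3LYP-D3(BJ)/def2-SVP, 49.3 kcal/mol at M06-2X/6-31G(d) and 48.6 kcal/mol at ωB97X-D/def2-SVP.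

B: Now the other end of the step. How do `O=C=O` and the diene `C=CC(=C)c1ccncc1` lie against `O=C1CC=C(c2ccncc2)CO1`?

A: The calculation finds a reaction energy of 3.1 kcal/mol in electronic energy between the separate, relaxed molecules of the two sides at B3LYP-D3(BJ)/def2-SVP in the gas phase. Next comes a reaction energy of 8.0 kcal/mol in electronic energy between the separate, relaxed molecules of the two sides at M06-2X/6-31G(d)//B3LYP-D3(BJ)/def2-SVP in the gas phase. For the remaining level there is a reaction energy of 6.4 kcal/mol in electronic energy between the separate, relaxed molecules of the two sides at ωB97X-D/def2-SVP//B3LYP-D3(BJ)/def2-SVP in the gas phase. Outside that comparison, ωB97M-V/def2-TZVP, which benchmarks usually find more accurate, gives this step a barrier of 46.1 kcal/mol and a reaction energy of +1.8 kcal/mol on the same geometries.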